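Question: how does the open chain `[H]/[N:3]=[N:7]\N/[C:9](C)=[N:4]/C` close to the five-membered ring `C[N:4]1[NH:3][N:7]=[NH+][C-:9]1C`, and where along the path does the energy reach its top?

Start with what the drawn structures show. N4 is an imine nitrogen that carries a methyl group and is doubly bonded to C9. C9 carries a second methyl group and is joined to an amino nitrogen, which in turn is joined to N7. N7 is doubly bonded to N3, the terminal nitrogen of the chain, and N3 bears a hydrogen. The five atoms N3, N7, the amino nitrogen, C9 and N4 are already linked in a row, so a ring of five atoms closes once the two ends are joined. The one new bond is N4-N3, which forms. In the drawn product C9-N4 drops to a single bond and N7-N3 drops to a single bond, the bond between N7 and the former amino nitrogen rises to a double bond, C9 carries a formal negative charge, and the former amino nitrogen carries a formal positive charge.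

What would one expect from this alone? The forecaster reasoned that the lone pair of the imine nitrogen would be handed to the terminal nitrogen while the pi electrons of the chain rearrange alongside. It reasoned that a single forming bond with an accompanying rearrangement should give a path without any intermediate event. The forecaster thought that separating charge in the product would be costly and that carbon would be a poor place for added electron density. The step was expected to run strongly uphill, so the forecaster inferred a transition state close to the product in geometry. The forecaster judged that a charged product and the loss of conjugation should make for a high barrier.

Two conventions are needed for the walk along the path. On energies: unless something else is named, an energy here is an electronic energy at B3LYP-D3(BJ)/def2-SVP in the gas phase, and a barrier is counted from the minimum at the reactant end of the path. On bonding: by bond order is meant the Wiberg bond order in the IAO basis.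

The thing to watch is the gap between the two chain ends. Near the reactant end of the walk, 4% into the stretch of the path in which the bonds change, the electronic energy at B3LYP-D3(BJ)/def2-SVP in the gas phase stands at 33.1 kcal/mol above the minimum at the reactant end of the path; N4-N3 is 2.19 Å long (bond order 0.15).

Where on this stretch does the top of the path lie? According to the calculation, the transition state lies at 66% of the stretch of the path in which the bonds change. The same gap is worth a look again beyond that place, toward the ring. There, 76% into the stretch of the path in which the bonds change, the electronic energy at B3LYP-D3(BJ)/def2-SVP in the gas phase stands at 52.4 kcal/mol above the minimum at the reactant end of the path; N4-N3 is 1.64 Å long (bond order 0.80).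

On the shape of the path: the blind forecast that the path would run in one stage holds: the path has a single stage. On the position of the top: the forecast that the transition state would be late holds: judged by how far the bond changes have come, the transition state is late.

How high is the top itself? The calculation gives a barrier of 53.3 kcal/mol in electronic energy above the minimum at the reactant end of the path at B3LYP-D3(BJ)/def2-SVP in the gas phase. On the same geometries the second method gives a barrier of 53.2 kcal/mol in electronic energy above the minimum at the reactant end of the path at ωB97M-V/def2-TZVP//B3LYP-D3(BJ)/def2-SVP in the gas phase. On the height: the blind forecast of 38.0 kcal/mol for the barrier in electronic energy above the minimum at the reactant end of the path at B3LYP-D3(BJ)/def2-SVP in the gas phase came out 15.3 kcal/mol too low.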